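Which bonds have to be made and broken in `C[BH-:9](C)[O+:6]=[CH2:7]>>C[B:9](C)[O:6][CH3:7]`?

As drawn, from left to right, this step is a hydride shift from boron to carbon in the Lewis adduct of a borane and a carbonyl compound.

One bond forms, H9-C7, and one bond breaks, B9-H9. On the left H9 is bonded to B9, and on the right it is bonded to C7.

What stands on each side? Each side holds one molecule. The left molecule is the adduct of dimethylborane and formaldehyde, and the right molecule is methoxydimethylborane.

What sits at the reacting atoms as drawn? On the left, B9 bears two methyl groups and H9 and carries a formal negative charge. O6 carries a formal positive charge, and C7 is a methylene end double-bonded to O6. On the right, neither B9 nor O6 carries a formal charge, and B9 has three bonds.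

What becomes of the double bond? C7-O6 drops to a single bond. C7 is now the carbon of a methoxy group, and H9 is one of its three hydrogens.

Everything here is at B3LYP-D3(BJ)/def2-SVP in the gas phase, the geometries and harmonic frequencies too; in this class one molecule becomes another; the two reaction energies told here are taken between the reactant and the product, each at its lowest located minimum, as the product side's energy less the reactant side's.

The correction of this step is +2.3 kcal/mol: its reaction energy is -52.4 kcal/mol in electronic energy and -50.1 kcal/mol with zero-point energy.

Every vibration keeps some energy even at absolute zero, its zero-point energy; no molecule is gained or lost here, so the correction reflects stiffer or softer vibrations, not more or fewer of them.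

Class aside, over 14,077 computed steps in which one molecule becomes another, none larger than 26 non-hydrogen atoms, 0.0 kcal/mol is the median correction, and from -0.9 kcal/mol to +1.8 kcal/mol lie four in five; so a step of no known class is estimated by its electronic reaction energy unchanged, with 1.8 kcal/mol as the margin.

Within the class, over 253 counted steps, the correction has its median at +2.6 kcal/mol; +2.1 kcal/mol to +2.8 kcal/mol holds four of five; this step lies inside that range.

For a further step of the class: add 2.6 kcal/mol to its electronic reaction energy to obtain the one with zero-point energy; margin 0.5 kcal/mol, that range's farthest reach from its median; what the margin covers is the correction's spread, not the error of a reaction energy.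

Here the rule by the count of molecules leaves -52.4 kcal/mol as it stands, and the calculation gives -50.1 kcal/mol: a gap of 2.3 kcal/mol, outside that rule's margin of 1.8 kcal/mol.

The class's rule yields -52.4 kcal/mol plus 2.6 kcal/mol, that is -49.8 kcal/mol, and leaves 0.3 kcal/mol to the computed -50.1 kcal/mol: inside the class's margin of 0.5 kcal/mol; on this step the class's rule is the closer of the two.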